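The bonds to be made and broken can be read from the labels of `[CH2:7]=[N+:2]=[N-:9].C[C:4](C)=[N:3]C(F)(F)F>>C[C:4]1(C)[CH2:7][N:2]=[N:9][N:3]1C(F)(F)F`.

The step drawn here, read from left to right, is a 1,3-dipolar cycloaddition of a diazo compound to an imine.

Which molecules meet? One is `[CH2:7]=[N+:2]=[N-:9]`, diazomethane, a chain of three atoms. C7 at one end carries two hydrogens, N2 in the middle carries a formal positive charge, and N9 at the other end carries a formal negative charge. The other is `C[C:4](C)=[N:3]C(F)(F)F`, the imine of acetone with a trifluoromethyl group on nitrogen. Its C4 carries two methyl groups and is joined to N3 by a double bond, and its N3 carries the trifluoromethyl group.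

Which bonds form? Two do. C7-C4 is a new bond from the carbon end of the chain to the imine carbon. N9-N3 is a new bond from the nitrogen end of the chain to the imine nitrogen. As drawn, no bond breaks.

What becomes of the double bonds? C7-N2 drops to a single bond, and C4-N3 drops to a single bond. N2-N9 is drawn as a double bond on both sides of the arrow.

How are the reacting atoms arranged at the saddle point? There, C7, N2, N9, N3 and C4 form a ring of five atoms.

What is new in the product `C[C:4]1(C)[CH2:7][N:2]=[N:9][N:3]1C(F)(F)F`? It is a neutral ring of five atoms, closed by the two new bonds. C4 now bears no double bond and has four single bonds, two of them to its methyl groups. N3 now has three single bonds, one of them to the trifluoromethyl group.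

In this class two molecules meet at the saddle point; level, geometries and harmonic frequencies: B3LYP-D3(BJ)/def2-SVP, gas phase; both barriers count from the separated molecules. Zero-point energy is what a molecule's vibrations keep at absolute zero; a barrier takes in its change from starting point to saddle point. In electronic energy 12.3 kcal/mol, with zero-point energy 14.5 kcal/mol: this reaction's correction comes to +2.2 kcal/mol. Four in five of 54 counted reactions of the class show a correction from +1.2 kcal/mol to +2.1 kcal/mol, median +1.7 kcal/mol. A margin of 0.5 kcal/mol around the electronic barrier plus 1.7 kcal/mol took in at least four in five of these reactions: keep it for a further reaction. For this reaction the sum is 14.0 kcal/mol, the computed barrier 14.5 kcal/mol: a gap of 0.5 kcal/mol, inside the margin.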